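`C[C@](O)(c1ccc(C(=O)[N:9](C2CC2)[C@H:1]2[CH2:2][CH2:7][C@:3]([OH:5])([c:8]3cccnc3)[CH2:4][CH2:6]2)cc1)C(F)(F)F`

The part that moves is the saturated carbon ring C1-C2-C7-C3-C4-C6 in this molecule: `C[C@](O)(c1ccc(C(=O)[N:9](C2CC2)[C@H:1]2[CH2:2][CH2:7][C@:3]([OH:5])([c:8]3cccnc3)[CH2:4][CH2:6]2)cc1)C(F)(F)F`. No bond forms or breaks: this is a cyclohexane ring leaving its chair. C1 and C3 face each other across the ring, joined on one side by the methylene pair C2-C7 and on the other by the pair C4-C6. The neural network potential OrbMol v2 provided the energies and coordinates. Those methylene carbons carry only hydrogens, and every substituent on the ring hangs from C1 or C3. C1 keeps a hydrogen and bonds to N9, an amide nitrogen that also holds a cyclopropyl group and the carbonyl of a benzoyl unit. At the far end of that benzene ring sits a carbon bearing methyl, hydroxyl and trifluoromethyl groups, out past the moving ring. C3 has no hydrogen: it holds the hydroxyl oxygen O5 and C8, a carbon of a pyridine ring.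

The drawing leaves some things open. Which way does each of those groups point in the starting chair? Which shape does the ring reach, how does its pucker change along the way, and what does the trip cost?

N9 on C1 is equatorial, O5 on C3 is axial and C8 on C3 is equatorial in the starting chair. The path starts from this chair, which need not be the lower one. From the chair the ring goes over to a twist-boat. The total pucker of the ring goes from 0.58 Å in the chair to 0.55 Å at the top of the barrier and to 0.76 Å in the twist-boat. The potential was built to copy ωB97M-V in def2-TZVPD. Now for the energies along that path. Counting starts at the starting form, with gas-phase electronic energy. The step out of the chair costs a barrier of 9.1 kcal/mol. The barrier comes from one starting conformer. Counted from the start, the final form is 3.6 kcal/mol higher. From there the ring faces a return barrier of 5.5 kcal/mol. My notes on this path stop at the twist-boat. The opposite chair lies beyond this step and was left out.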